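Notes to self on a nitrile oxide plus alkene ring closure. The forecaster could see the two drawn reactants, the product, the list of bonds that change, and the level and medium it was asked about. No computed energy, length or bond order was in view.

The structures, for my own orientation: partner A is `C=C[C:6]#[N+:7][O-:8]`, which bears C6, N7 and O8, and partner B is `[CH2:4]=[CH:1]CN1C(=O)C=CC1=O`, which bears C1 and C4. In the labelled drawing the whole step is `C=C[C:6]#[N+:7][O-:8].O=C1C=CC(=O)N1C[CH:1]=[CH2:4]>>C=C[C:6]1=[N:7][O:8][CH2:4][C@H:1]1CN1C(=O)C=CC1=O`. C6 carries a vinyl group and is triply bonded to N7, which has a formal positive charge; O8 has the formal negative one. In the other molecule C1 is the inner alkene carbon, attached through a methylene group to the imide nitrogen, and C4 is the terminal methylene end. C6-C1 forms and O8-C4 forms, so a ring of five atoms closes in the product, with the imide-bearing methylene hanging from C1.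

Now the forecast. The forecaster reasoned that the vinyl group on the dipole would extend its pi system and bring the frontier orbitals of the two molecules somewhat closer. It reasoned that the imide nitrogen, one carbon away from the double bond, could exert only a weak inductive pull, so the alkene should behave as an unactivated monosubstituted one. The forecaster expected the barrier to be the one it thought typical for nitrile oxides adding to such alkenes. On geometry, the forecaster argued that the substituent on C1 would get in the way of the carbon-carbon contact, so that contact should be the longer of the two and the oxygen-carbon contact should be the shorter. The forecaster expected a strongly energy-releasing reaction with such a barrier to have a reactant-like, early saddle point, with both new contacts still long.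

On to the calculation, geometry before energy. The path runs in one stage, and the reacting atoms form a ring of five atoms at the saddle point, which has a single imaginary frequency of 420i cm-1. The carbon-carbon contact in the optimised structure is C6-C1 measuring 2.21 Å at the transition state. On that distance: the forecast of 2.30 Å for C6-C1 is 0.09 Å longer than the calculated value and counts as a hit. For reference, the finished bond is C6-C1 measuring 1.52 Å at the product end of the path. The oxygen end shows O8-C4 measuring 2.29 Å at the transition state. The forecast of 2.20 Å for O8-C4 is 0.09 Å shorter than the calculated value and counts as a hit. The guess that the oxygen-carbon contact would be the shorter of the two did not hold, though: at the transition state it is the longer. The finished bond here is O8-C4 measuring 1.44 Å at the product end of the path.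

Bookkeeping before the bond orders: by bond order is meant the Wiberg bond order in the IAO basis, by charge the IAO charge, at B3LYP-D3(BJ)/def2-SVP. For the two new bonds, C6-C1 stands at 31% of its change in bond order at the transition state, and O8-C4 stands at 26% of its change in bond order. Over the pair, the two forming bonds have made 28% of their change in bond order on average. The other three bonds of the ring show a bond order of 2.04 for C6-N7, a bond order of 1.65 for C1-C4 and a bond order of 1.41 for N7-O8. Where the saddle point lies along the path: the blind forecast that the transition state would be early holds: this is an early transition state.

Now energies, with the convention noted once: the level is ωB97X-D/def2-TZVP//B3LYP-D3(BJ)/def2-SVP in the gas phase and the energies are given in electronic energy, unless something else is named; a barrier is counted from the separated molecules. The overall change comes out as a -46.9 kcal/mol reaction energy in electronic energy between the separate, relaxed molecules of the two sides at ωB97X-D/def2-TZVP//B3LYP-D3(BJ)/def2-SVP in the gas phase. At the level of the geometry, splitting the climb into its parts, the 19.4 kcal/mol of electronic energy to distort partner A, the 5.4 kcal/mol of electronic energy to distort partner B and the electronic interaction energy of -17.3 kcal/mol between them add up to the barrier of 7.5 kcal/mol in electronic energy above the separated molecules at B3LYP-D3(BJ)/def2-SVP in the gas phase. Between the two partners, the electronic distortion energy of partner B at B3LYP-D3(BJ)/def2-SVP in the gas phase, 5.4 kcal/mol, is smaller than that of partner A, 19.4 kcal/mol. The number that was asked for is a barrier of 15.0 kcal/mol in electronic energy above the separated molecules at ωB97X-D/def2-TZVP//B3LYP-D3(BJ)/def2-SVP in the gas phase. As for the height, the blind forecast of 13.5 kcal/mol for the barrier in electronic energy above the separated molecules at ωB97X-D/def2-TZVP//B3LYP-D3(BJ)/def2-SVP in the gas phase lies 1.5 kcal/mol under the calculated value and counts as a hit.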